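`C[Si](C)(C)C[C@H:3]1[CH:4]=[CH:2][CH2:6]1>>C[Si](C)(C)C/[CH:3]=[CH:4]/[CH:2]=[CH2:6]`

`c1ccc(C[C@H:3]2[CH:4]=[CH:2][CH2:6]2)cc1>>c1ccc(C/[CH:3]=[CH:4]/[CH:2]=[CH2:6])cc1`

The two reactions drawn here belong to one class: read from left to right, each is an electrocyclic ring opening of a cyclobutene.

The single change between the two structures is the group on C3. In the (trimethylsilyl)methyl member, a methylene carbon links C3 to a silicon atom bearing three methyl groups; in the benzyl member, a methylene carbon links C3 to a phenyl ring. Each reactant is a cyclobutene whose four ring atoms run C3, C4, C2, C6 around the ring. C4 and C2 share the ring's double bond, C6 is a ring methylene, and C3 is a stereocentre bearing one hydrogen and the group. In both members, C3-C6 breaks, and no new bond forms between separate atoms. C3-C4 rises to a double bond, C2-C6 rises to a double bond, and C4-C2 drops to a single bond. The changed group thus stands directly on a reacting atom, one that loses a ring bond. Each product is an open-chain conjugated diene with the carbon sequence C3, C4, C2, C6. C6 is now a terminal methylene, and the group on C3 stands trans to C2 across the double bond between C3 and C4.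

Either member's barrier starts from the reactant at its lowest located minimum; at 1.0 kcal/mol or less a gap counts as too close to call; the level B3LYP-D3(BJ)/def2-SVP and the gas phase apply to every barrier here; both kinds of energy rest on the geometries computed at B3LYP-D3(BJ)/def2-SVP, and the harmonic frequencies are computed there too; the free energies are for 298.15 K, each molecule taken as an ideal gas at 1 atm. The (trimethylsilyl)methyl member comes to a barrier of 30.3 kcal/mol in electronic energy, the benzyl member to one of 33.4 kcal/mol: the (trimethylsilyl)methyl member has the lower barrier, by 3.1 kcal/mol. In free energy, the (trimethylsilyl)methyl member has a barrier of 28.3 kcal/mol and the benzyl member one of 31.1 kcal/mol; between the two lies a gap of 2.8 kcal/mol, the (trimethylsilyl)methyl member being the lower. The (trimethylsilyl)methyl member's barrier moves by -2.0 kcal/mol from electronic energy to free energy, the benzyl member's by -2.3 kcal/mol; taken as the benzyl member's barrier less the (trimethylsilyl)methyl member's, the gap is +3.1 kcal/mol in electronic energy and +2.8 kcal/mol in free energy, a move of 0.3 kcal/mol. Across 177 counted pairs of 120 reactions in this class, barriers move by 1.7 kcal/mol in the median, gaps by 0.4 kcal/mol, each taken without its sign; in eight of ten pairs the gap moves by 0.7 kcal/mol at most; where the gap is called in electronic energy, in 110 pairs, the order holds in free energy in 100, turns in none and is too close to call in 10; this pair is among those counted. If a further pair of this class is in question, the estimate of the gap in free energy is the gap in electronic energy, to within 0.7 kcal/mol in eight cases of ten; a barrier by itself moves by 1.7 kcal/mol in the median, at least twice as far as a gap (0.4 kcal/mol); how true the harmonic treatment is lies outside these numbers. Worked on this pair: a move of 0.3 kcal/mol, within the allowance of 0.7 kcal/mol; the (trimethylsilyl)methyl member has the lower barrier in electronic energy and in free energy alike: the order holds.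

How often such an estimate holds was counted on some computed cases of the class; for further cases it may hold less often.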